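`O=[C:8]1[CH2:4][C:9](Cl)=[CH:6][C@H:7](c2ccccc2)[O:2]1>>O=[C:8]=[O:2].Cl[C:9](=[CH2:4])/[CH:6]=[CH:7]/c1ccccc1`

`O=[C:8]1[CH2:4][C:9](F)=[CH:6][C@@H:7](c2ccccc2)[O:2]1>>O=[C:8]=[O:2].F[C:9](=[CH2:4])/[CH:6]=[CH:7]/c1ccccc1`

Each of the two reactions drawn here, read from left to right, is a retro-hetero-Diels-Alder loss of carbon dioxide from a 3,6-dihydro-2-pyranone to a diene.

What stays the same in the chloro member and the fluoro member is the skeleton: a six-membered ring of five carbons and one oxygen, with a carbonyl oxygen on one ring carbon and a phenyl group on another. Going round the ring, the carbonyl carbon C8 is bonded to the methylene carbon C4 and to the ring oxygen O2; C4 is bonded to C9, C9 is double-bonded to C6, and C6 is bonded to C7, which bears the phenyl group and closes the ring to O2. In both reactions two bonds break, C4-C8 and C7-O2, and no bond forms between atoms that were apart. C4-C9, C6-C7 and O2-C8 each rise to a double bond, while C9-C6 drops to a single bond. The one group that is changed is the halogen on C9: chlorine in the chloro member, fluorine in the fluoro member. C9 is no end of a breaking bond; it is bonded directly to C4, which is. The products are carbon dioxide, built from C8 and its two oxygens, and a diene whose chain runs C4, C9, C6, C7.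

Electronic energy and the gas phase hold for every barrier here; both levels are asked on one set of geometries, optimised at B3LYP-D3(BJ)/def2-SVP; for either member a barrier is the height above the reactant at its lowest located minimum; a gap is called only where it is larger than 1.0 kcal/mol. At B3LYP-D3(BJ)/def2-SVP one finds a barrier of 29.7 kcal/mol for the chloro member and of 27.8 kcal/mol for the fluoro member; the fluoro member's is the lower by 1.9 kcal/mol. The barriers at ωB97M-V/def2-TZVP are 37.0 kcal/mol for the chloro member and 34.4 kcal/mol for the fluoro member; between the two lies a gap of 2.6 kcal/mol, the fluoro member being the lower. Set against B3LYP-D3(BJ)/def2-SVP, ωB97M-V/def2-TZVP moves the chloro member's barrier by +7.3 kcal/mol and the fluoro member's by +6.6 kcal/mol; the gap between the two, counted as the fluoro member's barrier less the chloro member's, changes from -1.9 kcal/mol to -2.6 kcal/mol, by 0.7 kcal/mol. Over 387 counted pairs, made of 306 reactions of this class, by size, the median move is 5.7 kcal/mol for a barrier and 0.6 kcal/mol for a gap, and eight gaps of ten move by 1.3 kcal/mol or less; counted over the 267 pairs whose gap is called at B3LYP-D3(BJ)/def2-SVP: the same order at ωB97M-V/def2-TZVP in 226, the other order in none, too close to call in 41; the count holds this pair too. As for a further pair of this class, the gap at B3LYP-D3(BJ)/def2-SVP carries over to ωB97M-V/def2-TZVP as it is, within 1.3 kcal/mol in eight cases of ten; a single barrier is another matter: its median move, 5.7 kcal/mol, is at least twice the gap's, 0.6 kcal/mol; how true either level is lies outside these numbers. For this pair the gap's move is 0.7 kcal/mol: within the 1.3 kcal/mol of eight in ten; the order of the two holds, with the fluoro member the lower at B3LYP-D3(BJ)/def2-SVP as at ωB97M-V/def2-TZVP.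

How often such an estimate holds was counted on some computed cases of the class; for further cases it may hold less often.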